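Look at the reaction, `c1ccc([C:7]#[N+:9][N-:2][CH:8]=[CH2:5])cc1>>c1ccc([C:7]2=[N:9][N:2]=[CH:8][CH2:5]2)cc1`, and begin with the bonds that have to be made and broken. What has to be made? C7-C5 forms, and it joins the carbon that carries the phenyl group to the methylene end of the vinyl group. What has to be broken? As drawn, no bond breaks outright; drawn bonds change their order. C8-C5 drops to a single bond, N2-C8 rises to a double bond, and C7-N9, drawn triple on the left, is drawn double on the right. The product, as you see, holds a five-membered ring. As drawn, from left to right, this step is a 1,5-electrocyclisation of an N-vinyl nitrile imine.

The saddle point and the minima on both sides were optimised at B3LYP-D3(BJ)/def2-SVP in gas phase, and every other level you meet today is a single point on those structures. Two questions are open. How high is the barrier of this step? And how far does its value differ from level to level, for this same saddle point?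

Energies are given in electronic energy at B3LYP-D3(BJ)/def2-SVP in the gas phase, unless something else is named, and a barrier is counted from the reactant at its lowest located minimum. Start with the level of the structures themselves. The calculation gives a barrier of 17.6 kcal/mol in electronic energy above the reactant at its lowest located minimum at B3LYP-D3(BJ)/def2-SVP in the gas phase. Between the two sides stands a -37.8 kcal/mol reaction energy in electronic energy between the separate, relaxed molecules of the two sides at B3LYP-D3(BJ)/def2-SVP in the gas phase.

Now keep the functional and change the basis set: what do you get at B3LYP-D3(BJ)/6-31G(d)? The step now shows a barrier of 14.5 kcal/mol in electronic energy above the reactant at its lowest located minimum at B3LYP-D3(BJ)/6-31G(d)//B3LYP-D3(BJ)/def2-SVP in the gas phase. For its two sides you have a -42.7 kcal/mol reaction energy in electronic energy between the separate, relaxed molecules of the two sides at B3LYP-D3(BJ)/6-31G(d)//B3LYP-D3(BJ)/def2-SVP in the gas phase. In electronic energy in the gas phase, the change from B3LYP-D3(BJ)/def2-SVP to B3LYP-D3(BJ)/6-31G(d)//B3LYP-D3(BJ)/def2-SVP lowers the barrier, counted from the reactant at its lowest located minimum, by 3.1 kcal/mol.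

And with that same basis set, what stands at B3LYP/6-31G(d), the next name on your list? You find a barrier of 16.5 kcal/mol in electronic energy above the reactant at its lowest located minimum at B3LYP/6-31G(d)//B3LYP-D3(BJ)/def2-SVP in the gas phase. For the whole step there is a -40.6 kcal/mol reaction energy in electronic energy between the separate, relaxed molecules of the two sides at B3LYP/6-31G(d)//B3LYP-D3(BJ)/def2-SVP in the gas phase. In electronic energy in the gas phase, the change from B3LYP-D3(BJ)/def2-SVP to B3LYP/6-31G(d)//B3LYP-D3(BJ)/def2-SVP lowers the barrier, counted from the reactant at its lowest located minimum, by 1.1 kcal/mol.

Go back to the basis set you started with and take another functional. What does ωB97X-D/def2-SVP say? Here the step carries a barrier of 17.4 kcal/mol in electronic energy above the reactant at its lowest located minimum at ωB97X-D/def2-SVP//B3LYP-D3(BJ)/def2-SVP in the gas phase. Its two sides are set apart by a -45.5 kcal/mol reaction energy in electronic energy between the separate, relaxed molecules of the two sides at ωB97X-D/def2-SVP//B3LYP-D3(BJ)/def2-SVP in the gas phase. In electronic energy in the gas phase, the change from B3LYP-D3(BJ)/def2-SVP to ωB97X-D/def2-SVP//B3LYP-D3(BJ)/def2-SVP moves the barrier, counted from the reactant at its lowest located minimum, by 0.2 kcal/mol, which counts as about the same.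

One name remains, and it differs from the starting one in functional and in basis set. How high is the barrier at ωB97M-V/def2-TZVP? The computed step has a barrier of 13.5 kcal/mol in electronic energy above the reactant at its lowest located minimum at ωB97M-V/def2-TZVP//B3LYP-D3(BJ)/def2-SVP in the gas phase. It comes with a -49.7 kcal/mol reaction energy in electronic energy between the separate, relaxed molecules of the two sides at ωB97M-V/def2-TZVP//B3LYP-D3(BJ)/def2-SVP in the gas phase. In electronic energy in the gas phase, the change from B3LYP-D3(BJ)/def2-SVP to ωB97M-V/def2-TZVP//B3LYP-D3(BJ)/def2-SVP lowers the barrier, counted from the reactant at its lowest located minimum, by 4.1 kcal/mol.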